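What does this step do to its atoms, and what margin do I keep when I turn from its barrier to a further step?

Let us go through it patiently, beginning with the groups at the reacting atoms in the drawing: `Br/[CH:9]=[CH:2]/[CH:8]=[CH2:7].CC(C)[CH:1]=[O:4]>>CC(C)[C@@H:1]1[CH2:7][CH:8]=[CH:2][C@H:9](Br)[O:4]1`. As drawn, from left to right, this step is a hetero-Diels-Alder reaction of a diene with a heterodienophile.

The diene is `[CH2:7]=[CH:8]/[CH:2]=[CH:9]/Br`, a chain of four carbons with double bonds at C7-C8 and C2-C9, joined through the single bond C8-C2. C7, at one terminus, is a methylene end with two hydrogens; C9, at the other terminus, bears a bromine and one hydrogen. The heterodienophile is `CC(C)[CH:1]=[O:4]`, an aldehyde: its carbonyl carbon C1 bears an isopropyl group and one hydrogen, and it is double-bonded to O4.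

Two bonds form: C7-C1 joins the methylene end to the carbonyl carbon, and C9-O4 joins the bromine-bearing carbon to the oxygen. C1-O4 drops to a single bond, as do C7-C8 and C2-C9, and C8-C2 rises to a double bond. The product `CC(C)[C@@H:1]1[CH2:7][CH:8]=[CH:2][C@H:9](Br)[O:4]1` has a new six-membered ring of five carbons and one oxygen, with C1 carrying the isopropyl group and C9 the bromine, both bonded to O4 and both drawn as stereocentres.

The two barriers told here count from the separated molecules; in this class two molecules meet at the saddle point; all at B3LYP-D3(BJ)/def2-SVP, geometries and harmonic frequencies too, as ideal gases at 298.15 K and 1 atm each. To the electronic barrier are added the changes in zero-point energy and thermal enthalpy and the entropy term, which is minus the temperature times the change in entropy. This step's barrier: 21.4 kcal/mol in electronic energy, 37.1 kcal/mol in free energy; the correction is +15.7 kcal/mol. At the saddle point the two partners travel and tumble as one body; the free motion that is lost shows in the entropy term, +14.6 kcal/mol by itself. +15.1 kcal/mol is the median correction over 630 of the class's steps, and +14.2 kcal/mol to +15.9 kcal/mol holds four in five of them; the step told here lies inside that range. Adding 15.1 kcal/mol to the electronic barrier of each of these steps gave the one in free energy to within 0.9 kcal/mol in at least four cases in five: the margin to keep. 21.4 kcal/mol plus 15.1 kcal/mol makes 36.5 kcal/mol; computed: 37.1 kcal/mol; the gap, 0.6 kcal/mol, lies inside the margin.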